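The forecaster could see the structures, the bonds that change, the level and the medium, and it could see no number of the calculation. What, then, can be read off the drawing alone? The reaction as drawn is `C[C:5](C)=[NH:8].C1[CH2:7][CH:2]1[OH:4]>>C[C:5](C)([NH2:8])[CH2:7]C[CH:2]=[O:4]`. Partner A is `[OH:4][CH:2]1C[CH2:7]1`, which bears C2, O4, H4 and C7, and partner B is `C[C:5](C)=[NH:8]`, which bears C5 and N8. Partner A carries a ring of three carbons, with a hydroxyl group on C2. Partner B carries a carbon-nitrogen double bond, and C5 bears two methyl groups. As drawn, C2-C7 breaks and the ring opens, O4-H4 breaks, C7-C5 and H4-N8 form, C2-O4 rises to a double bond, and C5-N8 drops to a single bond.

What would somebody make of that with no computer at hand? The forecaster reasoned that opening the ring and forming the carbonyl would help the barrier. The two methyl groups on C5 should raise it and should delay the new carbon-carbon bond. The forecaster judged the height of the barrier by weighing these opposite pulls. The forecaster reasoned that the weak ring bond would give way early and would still be unsevered at the saddle point. The forecaster expected the proton to shift roughly midway, in concert with the change on O4. The forecaster concluded that the early ring bond and the late carbon-carbon bond would balance, and that the transition state would be central.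

Before any energy can be trusted, its yardstick has to be known: barriers are counted from the complex of the two partners; unless something else is named they are given in electronic energy, in the gas phase, at ωB97M-V/def2-TZVP//B3LYP-D3(BJ)/def2-SVP. What separates the two ends of the step? The calculation reports a reaction energy of -24.2 kcal/mol in electronic energy between the minima at the two ends of the path at ωB97M-V/def2-TZVP//B3LYP-D3(BJ)/def2-SVP in the gas phase.

What does the climb cost each partner? The 78.8 kcal/mol of electronic energy to distort partner A, the 9.5 kcal/mol of electronic energy to distort partner B and the electronic interaction energy of -68.5 kcal/mol between them add up to the barrier of 19.8 kcal/mol in electronic energy above the separated molecules at B3LYP-D3(BJ)/def2-SVP in the gas phase.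

A second count starts from the complex of the two partners. Here the climb comes out as a 38.4 kcal/mol barrier in electronic energy above the complex of the two partners at ωB97M-V/def2-TZVP//B3LYP-D3(BJ)/def2-SVP in the gas phase. The blind forecast of 34.0 kcal/mol for the barrier in electronic energy above the complex of the two partners at ωB97M-V/def2-TZVP//B3LYP-D3(BJ)/def2-SVP in the gas phase came out 4.4 kcal/mol too low.

Energies say nothing yet about geometry, so what has happened to the ring bond? The optimised structures have a C2-C7 distance of 1.51 Å at the reactant end of the path and then a C2-C7 distance of 1.85 Å at the transition state. The forecast of 2.08 Å for C2-C7 came out 0.23 Å too long.

And where is the proton? For the bond to oxygen, the computed path has an O4-H4 distance of 0.99 Å at the reactant end of the path and then an O4-H4 distance of 1.46 Å at the transition state. The forecast of 1.24 Å for O4-H4 came out 0.22 Å too short.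

That leaves the two bonds being made. The saddle point has an H4-N8 distance of 1.10 Å and a C7-C5 distance of 2.45 Å.

Lengths alone cannot compare bonds of different kinds, so a common measure is needed. For this last question, by bond order is meant the Wiberg bond order in the IAO basis, by charge the IAO charge, at B3LYP-D3(BJ)/def2-SVP. How far has each bond come? C7-C5 stands at 29% of its change in bond order at the transition state, and H4-N8 stands at 69% of its change in bond order. On the side of the breaking bonds, C2-C7 stands at 45% of its change in bond order, and O4-H4 stands at 71% of its change in bond order. What do the four come to as a group? The four forming and breaking bonds have made 53% of their change in bond order on average. The blind forecast that the transition state would be central holds: the transition state is central.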